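`CCC/[N:7]=[C:2](C)/[CH:3]=[C:6](/C)[O:5][C:4](C)=O`

Bonds to make and break: N7-C4 and O5-C4, in `CCC/[N:7]=[C:2](C)/[CH:3]=[C:6](/C)[O:5][C:4](C)=O>>CCC[N:7](/[C:2](C)=[CH:3]\[C:6](C)=[O:5])[C:4](C)=O`. The step drawn here, read from left to right, is a 1,5-shift of an acyl group from oxygen to nitrogen.

Reactant now, read along its backbone. N7 carries the propyl group and stands double-bonded to C2. C2 carries a methyl group and is single-bonded to C3. C3 carries one hydrogen and stands double-bonded to C6. C6 carries a methyl group and O5. O5 is an ester oxygen, single-bonded to C6 on one side and to C4 on the other. C4 is the carbonyl carbon of an acetyl group: it has its own methyl group and its own doubly bonded oxygen, which bears no label and stays a carbonyl oxygen on both sides. So the reactant is an imine joined through C3 to an enol acetate. The chain from O5 to N7 runs through C6, C3 and C2, with the acetyl group on O5 at one end of it.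

Both sides have the same atoms, so the product is an isomer of the reactant, and neither side carries a formal charge. The list of changes has six entries: one bond forms, one breaks, four change order. C4 is the atom that changes partner: N7-C4 forms and O5-C4 breaks, in the same step. Along the chain, C2-C3 rises to a double bond, C6-O5 rises to a double bond, N7-C2 drops to a single bond and C3-C6 drops to a single bond. The methyl groups on C2, C6 and C4, the hydrogen on C3 and the propyl group take part in no bond change as drawn.

New in the product: an amide at N7, which now bears the propyl group, the acetyl group through C4, and C2; a ketone at C6, with O5 as its oxygen; and an alkene between C2 and C3.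

Both barriers count from the reactant at its lowest located minimum, at B3LYP-D3(BJ)/def2-SVP, with geometries and harmonic frequencies of that level, as an ideal gas at 298.15 K and 1 atm; in this class one molecule passes through the saddle point. From electronic to Gibbs free energy a barrier adds three changes: zero-point energy, thermal enthalpy, and entropy times minus the temperature. This reaction's barrier: 6.5 kcal/mol in electronic energy, 8.6 kcal/mol in free energy; the correction is +2.1 kcal/mol. The entropy term alone comes to +2.6 kcal/mol: a single molecule keeps its translation and nearly all its rotation on the way to the saddle point. 96 reactions counted for the class: a median correction of +2.0 kcal/mol, four in five between +1.2 kcal/mol and +2.5 kcal/mol; here it lies inside that range. For a further reaction of the class: its electronic barrier plus 2.0 kcal/mol, margin 0.8 kcal/mol: enough in at least four of five counted reactions. Here: 6.5 kcal/mol plus 2.0 kcal/mol makes 8.5 kcal/mol, against 8.6 kcal/mol computed: 0.1 kcal/mol apart, inside the margin.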